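How high is the barrier for this four-membered ring to come apart, and what exactly does "the barrier" mean?

Let us start with the drawing, because a good deal can be read from it: `O=[C:6]1[CH2:5][CH2:1][N:4]1c1ccccc1Cl>>O=[C:6]=[N:4]c1ccccc1Cl.[CH2:5]=[CH2:1]`. N4 bears a phenyl ring with a chlorine at the ortho position. C6 carries the carbonyl oxygen. C5 and C1 are both methylene groups, with C5 attached to C6 and C1 attached to N4. The reactant is a four-membered ring.

The step drawn here, read from left to right, is a [2+2] cycloreversion of a beta-lactam to an alkene and an isocyanate.

Across the step, C5-C6 and C1-N4 break, C5-C1 rises to a double bond and N4-C6 gains double-bond character. Now, what might one anticipate from these structures alone? The forecaster reasoned that losing the four-membered ring should drive the reaction. The forecaster expected the ortho-chlorophenyl group on N4 to stabilise the forming isocyanate, which should ease the climb. The forecaster reasoned that the chlorine should also twist the aryl ring and slightly destabilise the reactant amide. The forecaster judged that giving up two ring bonds for a carbon-carbon pi bond and a carbon-nitrogen pi bond would still cost energy. The forecaster concluded that the products should lie above the reactant in electronic energy.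

Before any number, we have to agree on what is being counted: unless something else is named, an energy here is an electronic energy at ωB97M-V/def2-TZVP on geometries from B3LYP-D3(BJ)/def2-SVP in the gas phase, and a barrier is counted from the reactant at its lowest located minimum. On that count, the calculation finds a barrier in electronic energy above the reactant at its lowest located minimum at ωB97M-V/def2-TZVP//B3LYP-D3(BJ)/def2-SVP in the gas phase that comes to 57.3 kcal/mol. The blind forecast of 52.0 kcal/mol for the barrier in electronic energy above the reactant at its lowest located minimum at ωB97M-V/def2-TZVP//B3LYP-D3(BJ)/def2-SVP in the gas phase was 5.3 kcal/mol too low.

Your question also asks where the count begins. The path has a starting point of its own, the minimum at its reactant end. From there, the computed climb is a barrier in electronic energy above the minimum at the reactant end of the path at ωB97M-V/def2-TZVP//B3LYP-D3(BJ)/def2-SVP in the gas phase that comes to 57.3 kcal/mol.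

Now keep the geometries and change the method. On the geometries optimised at B3LYP-D3(BJ)/def2-SVP, the saddle point's and those of the minima on both sides, the barrier in electronic energy above the reactant at its lowest located minimum in the gas phase comes to 55.5 kcal/mol at B3LYP-D3(BJ)/def2-SVP, 57.6 kcal/mol at M06-2X/def2-TZVP, 58.8 kcal/mol at ωB97X-D/6-311+G(d,p), 64.3 kcal/mol at ωB97X-D/def2-SVP and 57.3 kcal/mol at ωB97M-V/def2-TZVP. Each of the other levels can then be set beside the level of the geometries. Set against B3LYP-D3(BJ)/def2-SVP, M06-2X/def2-TZVP//B3LYP-D3(BJ)/def2-SVP raises the barrier, counted from the reactant at its lowest located minimum, by 2.0 kcal/mol, both in electronic energy in the gas phase. Next, set against B3LYP-D3(BJ)/def2-SVP, ωB97X-D/6-311+G(d,p)//B3LYP-D3(BJ)/def2-SVP raises the barrier, counted from the reactant at its lowest located minimum, by 3.3 kcal/mol, both in electronic energy in the gas phase. Last among the levels, set against B3LYP-D3(BJ)/def2-SVP, ωB97X-D/def2-SVP//B3LYP-D3(BJ)/def2-SVP raises the barrier, counted from the reactant at its lowest located minimum, by 8.8 kcal/mol, both in electronic energy in the gas phase.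

One final question about the barrier remains. Going from the gas phase to a conductor-like polarizable continuum model of acetonitrile at B3LYP-D3(BJ)/def2-SVP, in electronic energy, moves the barrier, counted from the reactant at its lowest located minimum, by 0.0 kcal/mol, which counts as about the same. With the second model, going from the gas phase to the SMD (solvation model based on density) continuum model of acetonitrile at B3LYP-D3(BJ)/def2-SVP, in electronic energy, moves the barrier, counted from the reactant at its lowest located minimum, by 0.4 kcal/mol, which counts as about the same. Turning to the other solvent, going from the gas phase to a conductor-like polarizable continuum model of toluene at B3LYP-D3(BJ)/def2-SVP, in electronic energy, moves the barrier, counted from the reactant at its lowest located minimum, by 0.0 kcal/mol, which counts as about the same. To complete the four, going from the gas phase to the SMD (solvation model based on density) continuum model of toluene at B3LYP-D3(BJ)/def2-SVP, in electronic energy, moves the barrier, counted from the reactant at its lowest located minimum, by 0.7 kcal/mol, which counts as about the same.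

That leaves the place where the step leads. The path closes with a reaction energy in electronic energy between the minima at the two ends of the path at ωB97M-V/def2-TZVP//B3LYP-D3(BJ)/def2-SVP in the gas phase that comes to 15.8 kcal/mol. The geometry level shows a reaction energy in electronic energy between the minima at the two ends of the path at B3LYP-D3(BJ)/def2-SVP in the gas phase that comes to 15.2 kcal/mol. The separated molecules give a reaction energy in electronic energy between the separate, relaxed molecules of the two sides at ωB97M-V/def2-TZVP//B3LYP-D3(BJ)/def2-SVP in the gas phase that comes to 17.0 kcal/mol. The blind forecast of 12.0 kcal/mol for the reaction energy in electronic energy between the separate, relaxed molecules of the two sides at ωB97M-V/def2-TZVP//B3LYP-D3(BJ)/def2-SVP in the gas phase was 5.0 kcal/mol too low.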